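`Br[C:6]#[N+:9][O-:3].C[C:5](c1ccccc1Cl)=[CH2:2]`

Five atoms make up the ring in which the bonds change at the saddle point, namely C6, N9, O3, C5 and C2, and the reaction as drawn is `Br[C:6]#[N+:9][O-:3].C[C:5](c1ccccc1Cl)=[CH2:2]>>C[C@@:5]1(c2ccccc2Cl)[O:3][N:9]=[C:6](Br)[CH2:2]1`. As drawn, from left to right, this step is a 1,3-dipolar cycloaddition of a nitrile oxide to an alkene.

Start with what the drawing tells a synthetic chemist. In the left-hand molecule, C6 carries the bromine and is triple-bonded to N9, and N9 carries O3. The formal positive charge stands on N9 and the formal negative charge on O3. In the alkene, C5 carries a methyl group and the chlorine-bearing aryl ring, and C2 is the bare methylene end of the double bond. Two bonds form: C6-C2 and O3-C5. C2-C5 drops to a single bond. The link between C6 and N9 is drawn triple on the left and double on the right. O3 stays attached to N9, so the new ring closes with the bromine on C6 and both the methyl and aryl groups on C5.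

For anyone planning this coupling, the questions are plain. How high is the barrier to closing this ring? How much does that figure depend on the level of theory behind it? And how far apart do the levels put the reaction energy?

The saddle point and the minima on both sides were optimised at B3LYP-D3(BJ)/def2-SVP, and the other two levels here are single points on those structures. What follows is electronic energy at B3LYP-D3(BJ)/def2-SVP in the gas phase, with each barrier counted from the separated molecules, wherever nothing else is named. The step costs a 4.1 kcal/mol barrier above the separated molecules, in electronic energy at B3LYP-D3(BJ)/def2-SVP in the gas phase. The first single point puts it at a 7.4 kcal/mol barrier above the separated molecules, in electronic energy at PBE0-D3(BJ)/def2-TZVP//B3LYP-D3(BJ)/def2-SVP in the gas phase. The second single point comes to a 10.1 kcal/mol barrier above the separated molecules, in electronic energy at ωB97X-D/def2-SVP//B3LYP-D3(BJ)/def2-SVP in the gas phase.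

Now the closed ring against the two starting molecules. The calculation arrives at a reaction energy that comes to -53.1 kcal/mol between the separate, relaxed molecules of the two sides, in electronic energy at B3LYP-D3(BJ)/def2-SVP in the gas phase. The first single point has a reaction energy that comes to -56.4 kcal/mol between the separate, relaxed molecules of the two sides, in electronic energy at PBE0-D3(BJ)/def2-TZVP//B3LYP-D3(BJ)/def2-SVP in the gas phase. The second has a reaction energy that comes to -58.4 kcal/mol between the separate, relaxed molecules of the two sides, in electronic energy at ωB97X-D/def2-SVP//B3LYP-D3(BJ)/def2-SVP in the gas phase.

Back to the barrier, this time as a difference for each single point, in the same order. With B3LYP-D3(BJ)/def2-SVP as the reference, PBE0-D3(BJ)/def2-TZVP//B3LYP-D3(BJ)/def2-SVP gives a barrier, counted from the separated molecules, that is 3.3 kcal/mol higher, in electronic energy in the gas phase. For the second single point, with B3LYP-D3(BJ)/def2-SVP as the reference, ωB97X-D/def2-SVP//B3LYP-D3(BJ)/def2-SVP gives a barrier, counted from the separated molecules, that is 6.0 kcal/mol higher, in electronic energy in the gas phase.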